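At the reactant end of the path, before any bond has started to change, the substrate is one open-chain molecule, `C=CCOC/C=C/C=C/c1ccccn1`. The step as drawn, with its reacting atoms labelled, is `c1ccc(/[CH:6]=[CH:8]/[CH:3]=[CH:9]/COC[CH:2]=[CH2:1])nc1>>c1ccc([C@@H:6]2[CH2:1][C@@H:2]3COC[C@@H:9]3[CH:3]=[CH:8]2)nc1`. As drawn, from left to right, this step is an intramolecular Diels-Alder reaction. Read from the pyridine end, the chain starts at C6, which is bound to the ring carbon next to the pyridine nitrogen. C6 is joined by a double bond to C8, C8 by a single bond to C3, and C3 by a double bond to C9. These four carbons make up a conjugated diene, with C6 and C9 as its ends. From C9 the chain runs through a methylene group, an ether oxygen and a second methylene group to C2. C2 is joined by a double bond to C1, the terminal carbon of the chain. Three atoms therefore separate C9 from C2.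

The groups at the reacting atoms can be read off the drawing. C6 bears the pyridine ring and one hydrogen, and C9 bears one methylene group of the tether and one hydrogen. The inner diene carbons, C8 and C3, each bear one hydrogen alone. On the alkene, C2 bears the other methylene group of the tether and one hydrogen, while C1 bears two hydrogens. In this step, C9-C2 forms between the two tethered carbons, and C6-C1 forms between the pyridine-bearing carbon and the terminal carbon. C9-C3 drops to a single bond, as do C8-C6 and C2-C1, and C3-C8 rises to a double bond. Two bonds form and none breaks.

The product is `[CH:8]1=[CH:3][C@H:9]2COC[C@H:2]2[CH2:1][C@H:6]1c1ccccn1`. It holds a six-membered carbocycle made of C6, C1, C2, C9, C3 and C8, whose one double bond is C3-C8. A five-membered ring, made of C2, C9, the two methylene carbons and the oxygen, shares the C9-C2 bond with the carbocycle. The pyridine ring stays on C6, which now stands between C1 and C8. C6, C2 and C9 are stereocentres in the product as drawn.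

A bond's progress is the share made of its change in Wiberg bond order from end to end of the path; the energies, electronic, in the gas phase, at B3LYP-D3(BJ)/def2-SVP, count from the minimum at the reactant end of the path. This step's barrier is 17.4 kcal/mol and its reaction energy -33.9 kcal/mol. The saddle point in numbers: C9-C2 2.21 Å (bond order 0.36) and C6-C1 2.25 Å (bond order 0.36). At the saddle point the two forming bonds have come 36% of their way on the mean; its class, 166 steps computed alike, has a median of 35%, with eight of ten from 33% to 38%: this step lies inside that span. Up to a reaction energy of -36.3 kcal/mol, their median, these steps make up the more downhill half, with saddle points at a median of 34%; the other half at 37%: in this class the bonds have come less far at the saddle points of the more downhill steps; this step is of the less downhill half. Its class beside two others computed alike, in the order of their median reaction energies; each gives that median and the median of how far the bonds have come at the saddle points: this step's class, 166 steps: -36.3 kcal/mol, 35%; a [3,3]-sigmatropic rearrangement of an allylic cyanate or thiocyanate to an isocyanate or isothiocyanate, 162 steps: -29.8 kcal/mol, 38%; an ester pyrolysis (syn elimination of an acid from a carboxylic or carbonic ester), 54 steps: +9.6 kcal/mol, 53%. A next step of this step's class has 3 points to allow for around the class's median: eight of ten or more of its steps keep within that; less far the more downhill that next step is.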